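Start at the reactant end of the path, where no bond has started to change and the drawing is all there is to go on. The reaction as drawn is `C/[N:8]=[CH:2]/[CH:7]=[C:1](/C(=O)C(F)(F)F)[CH3:4]>>C[NH:8]/[CH:2]=[CH:7]\[C:1](C(=O)C(F)(F)F)=[CH2:4]`. The step drawn here, read from left to right, is a [1,5] sigmatropic shift of hydrogen from a methyl group, cis to the imine carbon and facing the lone pair of nitrogen, to the nitrogen of a 1-azadiene, giving a dienamine.

Take nothing in that drawing on trust, and read the left side atom by atom. N8 carries a methyl group and a double bond to C2. C2 is joined to C7, and C7 is joined by a double bond to C1. C1 carries the methyl carbon C4 and a carbonyl group that bears a trifluoromethyl group. H4 is one of the three hydrogens on C4. Count the chain from the carbon that gives up H4 to the atom that receives it: C4, C1, C7, C2, N8, five atoms in all. On the right side, C4 keeps two hydrogens as a methylene end, and N8 has gained H4. Neither side carries a formal charge.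

So H4-N8 forms and H4-C4 breaks. The chain between them has to answer: C4-C1 rises to a double bond, C7-C2 rises to a double bond, C1-C7 drops to a single bond and C2-N8 drops to a single bond.

For the figures to come, what follows is electronic energy at B3LYP-D3(BJ)/def2-SVP in the gas phase, with each barrier counted from the minimum at the reactant end of the path, wherever nothing else is named. By bond order is meant the Wiberg bond order in the IAO basis.

Distance has to come from the calculation. H4 has C4 on one side and N8 on the other: how does it stand between them on the climb? 24% of the way along the stretch of the path in which the bonds change, the electronic energy at B3LYP-D3(BJ)/def2-SVP in the gas phase lies 15.7 kcal/mol above the minimum at the reactant end of the path; H4-N8 measures 1.67 Å (bond order 0.12), H4-C4 measures 1.12 Å (0.80).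

The next doubt concerns the top of the climb. Where does the transition state lie? The transition state lies at 47% of the stretch of the path in which the bonds change. And how is early or late to be decided? Early or late is judged here by the bond orders: on average the two forming and breaking bonds have come 53% of their way at the transition state (early under 40%, late over 60%), which makes it central; the place on the way, in per cent of the stretch, is a second measure. Along the path the bonds change in one stage.

How high is that top, asked at two levels of theory? The calculation gives a barrier of 26.3 kcal/mol in electronic energy above the minimum at the reactant end of the path at B3LYP-D3(BJ)/def2-SVP in the gas phase. Beside it stands a barrier of 30.4 kcal/mol in electronic energy above the minimum at the reactant end of the path at ωB97M-V/def2-TZVP//B3LYP-D3(BJ)/def2-SVP in the gas phase.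

One more check on the atoms at hand: a step on along the path, what do H4-N8 and H4-C4 measure? 50% of the way along the stretch of the path in which the bonds change, the electronic energy at B3LYP-D3(BJ)/def2-SVP in the gas phase lies 25.9 kcal/mol above the minimum at the reactant end of the path; H4-N8 measures 1.26 Å (bond order 0.52), H4-C4 measures 1.45 Å (0.37). From the point at 50% of that stretch the energy has 22.1 kcal/mol yet to fall to the minimum at the product end of the path. The account closes with a reaction energy that comes to 3.8 kcal/mol in electronic energy between the minima at the two ends of the path at B3LYP-D3(BJ)/def2-SVP in the gas phase.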